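Notes to self on one change. The allyl case as drawn: `C=CC[N:3]=[N+:6]=[N-:8].C1COC([C:9]#[CH:7])O1>>C=CC[n:3]1[n:6][n:8][cH:7][c:9]1C1OCCO1`. The vinyl case swaps `C=CCN=[N+]=[N-]` for `C=CN=[N+]=[N-]`, and the alkyne `C#CC1OCCO1` stays as it is.

Reading the groups off the drawing: N3 carries the varied group, and N3-C9 forms in this step, so the change sits directly on a reacting atom. N8 is the terminal nitrogen and carries no group, and N8-C7 forms as well. C9 bears the five-membered acetal ring, while C7 bears a hydrogen. The product ring closes through N3, N6, N8, C7 and C9, five atoms. In the allyl group a methylene stands between N3 and the double bond; in the vinyl group the double bond sits on N3 directly.

From the structures one would expect the allyl azide to act as an ordinary alkyl azide. The forecaster reasoned that the methylene would insulate the double bond from the azide. For the vinyl azide it expected conjugation to pull electron density out of the azide and to stabilise the reactant relative to the transition state. The forecaster argued that the azide would be the nucleophilic partner of this alkyne, and that the vinyl azide should therefore be the poorer one. Bending at the transition state should also cost the vinyl azide some of that conjugation. The forecaster concluded that the allyl member would have the lower barrier, and it guessed a figure for the gap.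

Unless something else is named, barriers are counted from the complex of the two partners and given in electronic energy, in the gas phase, at ωB97M-V/def2-TZVP//B3LYP-D3(BJ)/def2-SVP. The blind forecast that the allyl member would have the lower barrier holds: the barrier in electronic energy above the complex of the two partners at ωB97M-V/def2-TZVP//B3LYP-D3(BJ)/def2-SVP in the gas phase for the allyl member, 20.2 kcal/mol, is lower than that for the vinyl member, 21.8 kcal/mol. On the size of the gap, the blind forecast of 2.0 kcal/mol for the gap by which the allyl member would lie below the other, both barriers taken in electronic energy above the complex of the two partners at ωB97M-V/def2-TZVP//B3LYP-D3(BJ)/def2-SVP in the gas phase, came out 0.4 kcal/mol too large, which counts as a hit. From one member to the other, the barrier in electronic energy above the complex of the two partners at ωB97M-V/def2-TZVP//B3LYP-D3(BJ)/def2-SVP in the gas phase of the allyl member lies 1.6 kcal/mol below that of the vinyl member.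

Now each transition state. For the vocabulary, bond orders are Wiberg bond orders in the IAO basis and charges are IAO charges, at B3LYP-D3(BJ)/def2-SVP. The group sits on N3. The bonds to ask about next are N3-C9, then N8-C7. N8-C7 and N3-C9 are about equally far along at the transition state of the allyl member, and N8-C7 and N3-C9 are about equally far along at the transition state of the vinyl member. On the position along the path, the transition state is early in both members. The two members are about the same in the mean share of their change in bond order that the two forming bonds have made, the charge on C9, the charge on C7 and the synchronicity, all at the transition state.

That leaves the charges on the two end nitrogens of the azide. At N3, the atom carrying the group, the charge on N3 at the transition state of the vinyl member, -0.17 e, is more positive than that at the transition state of the allyl member, -0.20 e. At N8 the allyl member shows -0.16 e on N8 at the transition state of the allyl member, beside -0.14 e on N8 at the transition state of the vinyl member.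

The step ends at the ring drawn above, and the reaction energy in electronic energy between the minima at the two ends of the path at ωB97M-V/def2-TZVP//B3LYP-D3(BJ)/def2-SVP in the gas phase for the allyl member, -74.4 kcal/mol, is lower than that for the vinyl member, -70.4 kcal/mol. Back to the barriers once more: the level used for the geometries gives a barrier of 16.9 kcal/mol in electronic energy above the complex of the two partners at B3LYP-D3(BJ)/def2-SVP in the gas phase for the allyl member. Its counterpart is a barrier of 16.5 kcal/mol in electronic energy above the complex of the two partners at B3LYP-D3(BJ)/def2-SVP in the gas phase for the vinyl member.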